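`C/C(C1CCC1)=[C:3]1\[CH2:8][C:2](=O)[O:1]1`

Which bonds change in this step, and what stands on each side of it?

Start at the carbon next to C3, which bears a methyl group and a cyclobutyl group and is joined to C3 by a double bond outside the ring: `C/C(C1CCC1)=[C:3]1\[CH2:8][C:2](=O)[O:1]1>>CC(C1CCC1)=[C:3]=[CH2:8].O=[C:2]=[O:1]`. As drawn, from left to right, this step is a loss of carbon dioxide from a 4-alkylidene beta-lactone to an allene.

The left side holds one molecule, `C/C(=[C:3]1\[CH2:8][C:2](=O)[O:1]1)C1CCC1`, and it contains a four-membered ring with one oxygen atom in it. Now take the reacting atoms in turn. C3 is the ring carbon that carries the double bond to the substituted carbon. C8 is a methylene group joined to both C3 and C2. C2 carries a carbonyl oxygen, and O1 bridges C2 and C3.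

The right side holds two molecules: the allene `[CH2:8]=[C:3]=C(C)C1CCC1` and carbon dioxide `O=[C:2]=[O:1]`. Two bonds of the ring break, C8-C2 and O1-C3, and the ring is gone. The atoms C3 and C8 leave in the hydrocarbon, and the atoms C2 and O1 leave in the carbon dioxide.

C8-C3 rises to a double bond. C3 now carries two double bonds, one to the carbon with the methyl and cyclobutyl groups and one to C8, which is the methylene end of the allene. C2-O1 also rises to a double bond, and C2 now carries two double-bonded oxygen atoms, O1 and the former carbonyl oxygen.

Energies, geometries and harmonic frequencies alike come from B3LYP-D3(BJ)/def2-SVP, gas phase; the class is one in which one molecule becomes two; the two reaction energies told here are taken between the separate, relaxed molecules of the two sides, as the product side's energy less the reactant side's. The correction of this step is -3.2 kcal/mol: its reaction energy is 0.8 kcal/mol in electronic energy and -2.4 kcal/mol with zero-point energy. Every vibration keeps some energy even at absolute zero, its zero-point energy; one molecule ends as two, so some vibrations have turned into free motion, and the product side holds less zero-point energy. Class aside, over 8,144 computed steps in which one molecule becomes two, none larger than 24 non-hydrogen atoms, around a median of -3.8 kcal/mol, four in five of the corrections lie from -5.0 kcal/mol to -2.4 kcal/mol; where no class is known, take 3.8 kcal/mol off the electronic reaction energy and keep a margin of 1.4 kcal/mol. In this class by itself 60 steps are counted: a median correction of -3.1 kcal/mol, with four in five from -3.3 kcal/mol to -2.9 kcal/mol; this step's own correction lies inside that range. The finer rule puts the reaction energy with zero-point energy of a further step of the class at its electronic reaction energy less 3.1 kcal/mol, margin 0.2 kcal/mol, that range's farthest reach from its median; the two margins come from how far the corrections scatter; the error of the level itself is in neither. For this step the count of molecules alone leads to -3.0 kcal/mol, the calculation to -2.4 kcal/mol: a gap of 0.6 kcal/mol, inside the count's margin of 1.4 kcal/mol. With the class's median instead, 0.8 kcal/mol less 3.1 kcal/mol makes -2.3 kcal/mol, 0.1 kcal/mol away from the computed -2.4 kcal/mol, inside the class's margin of 0.2 kcal/mol; of the two the class's rule lands nearer.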